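`Clc1ccccc1[N:9]=[N+:5]=[N-:3].CO/[CH:7]=[CH:1]/C=O`

Study notes, azide step. N9 of `Clc1ccccc1[N:9]=[N+:5]=[N-:3]` carries the ortho-chlorophenyl ring, and N3 at the far end of the azide chain carries no group. In `CO/[CH:7]=[CH:1]/C=O` C7 bears the methoxy group and C1 bears the aldehyde group, with a double bond between them. The product is `CO[C@H:7]1[N:9](c2ccccc2Cl)[N:5]=[N:3][C@@H:1]1C=O`. Two new bonds stand in it, N9-C7 and N3-C1, and C7-C1 and N9-N5 each drop to a single bond. Its ring holds five atoms: C7, N9, N5, N3 and C1.

As drawn, from left to right, this step is a 1,3-dipolar cycloaddition of an azide to an alkene.

From these structures the forecaster reasoned that conjugation of the carbonyl with the alkene should raise the barrier. It reasoned that the push from the methoxy group should make up for this. The forecaster argued that turning two pi bonds into two sigma bonds in a five-membered ring should release energy. It expected the lost alkene-carbonyl conjugation and the weak nitrogen-nitrogen double bond to trim that release.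

Convention first: unless something else is named, an energy here is an electronic energy at ωB97M-V/def2-TZVP on geometries from B3LYP-D3(BJ)/def2-SVP in the gas phase and a barrier is counted from the separated molecules. For the climb, the calculation has an 18.3 kcal/mol barrier in electronic energy above the separated molecules at ωB97M-V/def2-TZVP//B3LYP-D3(BJ)/def2-SVP in the gas phase. The blind forecast of 21.0 kcal/mol for the barrier in electronic energy above the separated molecules at ωB97M-V/def2-TZVP//B3LYP-D3(BJ)/def2-SVP in the gas phase turned out 2.7 kcal/mol too high.

What about the starting point? A second zero is the complex of the two partners. From there the calculation has a 22.6 kcal/mol barrier in electronic energy above the complex of the two partners at ωB97M-V/def2-TZVP//B3LYP-D3(BJ)/def2-SVP in the gas phase. Counted from the complex of the two partners the barrier in electronic energy at B3LYP-D3(BJ)/def2-SVP in the gas phase is 6.1 kcal/mol higher than counted from the separated molecules. The depth of the complex is no sharp number here: in a double-zeta basis close partners borrow each other's basis functions, and that lowers both the complex and the transition state by a few kcal/mol against the separated molecules.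

Next the levels, with the structures kept as they are. The barrier in electronic energy above the separated molecules in the gas phase, always with the saddle point and the minima on both sides as optimised at B3LYP-D3(BJ)/def2-SVP, comes to 12.9 kcal/mol at B3LYP-D3(BJ)/def2-SVP, 11.4 kcal/mol at B3LYP-D3(BJ)/6-31G(d), 21.6 kcal/mol at M06-2X/def2-TZVP, 16.2 kcal/mol at ωB97X-D/def2-SVP and 18.3 kcal/mol at ωB97M-V/def2-TZVP. Going through them one by one, set against B3LYP-D3(BJ)/def2-SVP, B3LYP-D3(BJ)/6-31G(d)//B3LYP-D3(BJ)/def2-SVP lowers the barrier, counted from the separated molecules, by 1.5 kcal/mol; both barriers are in electronic energy in the gas phase. Next in the row, set against B3LYP-D3(BJ)/def2-SVP, ωB97X-D/def2-SVP//B3LYP-D3(BJ)/def2-SVP raises the barrier, counted from the separated molecules, by 3.3 kcal/mol; both barriers are in electronic energy in the gas phase. And for the third comparison, set against B3LYP-D3(BJ)/def2-SVP, M06-2X/def2-TZVP//B3LYP-D3(BJ)/def2-SVP raises the barrier, counted from the separated molecules, by 8.7 kcal/mol; both barriers are in electronic energy in the gas phase.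

Solvent comes last. At B3LYP-D3(BJ)/def2-SVP, in electronic energy, a conductor-like polarizable continuum model of acetonitrile in place of the gas phase raises the barrier, counted from the separated molecules, by 1.7 kcal/mol. Beside that, at B3LYP-D3(BJ)/def2-SVP, in electronic energy, the SMD (solvation model based on density) continuum model of acetonitrile in place of the gas phase moves the barrier, counted from the separated molecules, by 0.0 kcal/mol: the two values count as about the same. Turning to the other solvent, at B3LYP-D3(BJ)/def2-SVP, in electronic energy, a conductor-like polarizable continuum model of toluene in place of the gas phase moves the barrier, counted from the separated molecules, by 1.0 kcal/mol: the two values count as about the same. And finally, at B3LYP-D3(BJ)/def2-SVP, in electronic energy, the SMD (solvation model based on density) continuum model of toluene in place of the gas phase moves the barrier, counted from the separated molecules, by 0.4 kcal/mol: the two values count as about the same.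

Now where the step leads. The path ends on a -19.7 kcal/mol reaction energy in electronic energy between the minima at the two ends of the path at ωB97M-V/def2-TZVP//B3LYP-D3(BJ)/def2-SVP in the gas phase. The calculation also has a -11.9 kcal/mol reaction energy in electronic energy between the minima at the two ends of the path at B3LYP-D3(BJ)/def2-SVP in the gas phase. The step delivers a -26.1 kcal/mol reaction energy in electronic energy between the separate, relaxed molecules of the two sides at ωB97M-V/def2-TZVP//B3LYP-D3(BJ)/def2-SVP in the gas phase. The blind forecast of -22.0 kcal/mol for the reaction energy in electronic energy between the separate, relaxed molecules of the two sides at ωB97M-V/def2-TZVP//B3LYP-D3(BJ)/def2-SVP in the gas phase turned out 4.1 kcal/mol too high.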